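What is the barrier of this step, when several different numbers can be quoted for one saddle point?

Start with what is drawn: `CC[N+:1]#[C-:3].CS[c:2]1[n:4][n:10][c:11](SC)[n:9][n:5]1>>CC/[N:1]=[C:3]1\[C@:2]2(SC)[N:4]=[N:10][C@@:11]1(SC)[N:9]=[N:5]2`. The isocyanide `[C-:3]#[N+:1]CC` carries an ethyl group on N1, and C3 is its terminal carbon. The ring `CS[c:2]1[n:4][n:10][c:11](SC)[n:9][n:5]1` has six atoms, four nitrogens and two carbons, and a methylthio group sits on each of C2 and C11. Two nitrogens separate C2 from C11 on either side of the ring. Two bonds form, C3-C2 and C3-C11, and both share C3. In the ring, N5-N9 and N10-N4 rise to double bonds, while C2-N4, C2-N5, N9-C11 and C11-N10 drop to single bonds; in the isocyanide, N1-C3 drops from a triple to a double bond.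

The step drawn here, read from left to right, is a [4+1] cycloaddition of an isocyanide to a 1,2,4,5-tetrazine.

The forecaster pictured C3 forming both bonds in one concerted step. It reasoned that C3 would donate its lone pair into a low-lying empty orbital of the ring and accept electrons back. The methylthio groups should raise that orbital and slow the step somewhat. The ethyl group should make C3 a slightly better nucleophile. The forecaster reasoned that the new carbon-carbon single bonds would outweigh what the ring would lose, so that the reaction would run downhill.

Now for the height. The level is ωB97M-V/def2-TZVP//B3LYP-D3(BJ)/def2-SVP in the gas phase, the energies are given in electronic energy and a barrier is counted from the separated molecules, unless something else is named. The climb to the saddle point comes out as a 19.3 kcal/mol barrier in electronic energy above the separated molecules at ωB97M-V/def2-TZVP//B3LYP-D3(BJ)/def2-SVP in the gas phase. The blind forecast of 21.0 kcal/mol for the barrier in electronic energy above the separated molecules at ωB97M-V/def2-TZVP//B3LYP-D3(BJ)/def2-SVP in the gas phase lies 1.7 kcal/mol over the calculated value and counts as a hit.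

The next question is where the count begins. The two molecules can first settle into a complex, and that minimum at the reactant end of the path is a zero of its own. From there the step has a 26.1 kcal/mol barrier in electronic energy above the complex of the two partners at ωB97M-V/def2-TZVP//B3LYP-D3(BJ)/def2-SVP in the gas phase. At the level of the geometries, the distance between the two zeros is plain: counted from the complex of the two partners the barrier in electronic energy at B3LYP-D3(BJ)/def2-SVP in the gas phase is 9.9 kcal/mol higher than counted from the separated molecules. Keep basis-set superposition in mind: with a double-zeta basis, partners that sit close use each other's basis functions, so the complex and the saddle point both come out a few kcal/mol too low relative to the separated molecules.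

Then comes the method, with every structure kept as it is. Level after level on the same structures (the saddle point and the minima on both sides, from B3LYP-D3(BJ)/def2-SVP), the barrier in electronic energy above the separated molecules in the gas phase reads 16.0 kcal/mol at B3LYP-D3(BJ)/def2-SVP, 17.4 kcal/mol at M06-2X/6-311+G(d,p), 15.7 kcal/mol at M06-2X/6-31G(d), 13.4 kcal/mol at PBE0-D3(BJ)/def2-TZVP and 19.3 kcal/mol at ωB97M-V/def2-TZVP. Set against the level of the geometries, in electronic energy in the gas phase, the change from B3LYP-D3(BJ)/def2-SVP to M06-2X/6-311+G(d,p)//B3LYP-D3(BJ)/def2-SVP raises the barrier, counted from the separated molecules, by 1.4 kcal/mol. The second comparison is this one: in electronic energy in the gas phase, the change from B3LYP-D3(BJ)/def2-SVP to M06-2X/6-31G(d)//B3LYP-D3(BJ)/def2-SVP moves the barrier, counted from the separated molecules, by 0.3 kcal/mol: the two values count as about the same. The third concerns a different functional: in electronic energy in the gas phase, the change from B3LYP-D3(BJ)/def2-SVP to PBE0-D3(BJ)/def2-TZVP//B3LYP-D3(BJ)/def2-SVP lowers the barrier, counted from the separated molecules, by 2.6 kcal/mol.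

Last comes where the step leads. The path closes with a reaction energy of 7.3 kcal/mol in electronic energy between the minima at the two ends of the path at ωB97M-V/def2-TZVP//B3LYP-D3(BJ)/def2-SVP in the gas phase. The geometry's own level gives a reaction energy of 12.4 kcal/mol in electronic energy between the minima at the two ends of the path at B3LYP-D3(BJ)/def2-SVP in the gas phase. The step also has a reaction energy of -1.1 kcal/mol in electronic energy between the separate, relaxed molecules of the two sides at ωB97M-V/def2-TZVP//B3LYP-D3(BJ)/def2-SVP in the gas phase. The blind forecast of -15.0 kcal/mol for the reaction energy in electronic energy between the separate, relaxed molecules of the two sides at ωB97M-V/def2-TZVP//B3LYP-D3(BJ)/def2-SVP in the gas phase lies 13.9 kcal/mol under the calculated value.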